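What sits on the atoms that react, before anything else is claimed? The step as drawn is `[F:7][C:1][F:6].CC(C)(c1ccc(C(F)(F)F)cc1)[C:9]#[CH:2]>>CC(C)(c1ccc(C(F)(F)F)cc1)[C:9]1=[CH:2][C@@:1]1([F:7])[F:6]`. On the left, C1 carries the two fluorines F6 and F7 and nothing else. C2 is the alkyne end and carries one hydrogen. C9, the inner alkyne carbon, carries a carbon with two methyl groups and a benzene ring, and that ring bears a trifluoromethyl group para to this carbon. On the right, C1, C2 and C9 stand in a three-membered ring. Two bonds form, C1-C2 and C1-C9, and C2-C9 is drawn triple on the left and double on the right. C1 keeps both fluorines.

The step drawn here, read from left to right, is an addition of a singlet carbene to an alkyne (a cyclopropene forms).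

What has to be known about this step? How high does the saddle point stand above the two separated molecules? How much energy lies between the two sides? And what do those two numbers come to at each of the other levels? Before any of that can be answered, the structures need a level. The saddle point and the minima on both sides were optimised at B3LYP-D3(BJ)/def2-SVP, and every other level named below is a single point on those structures. Energies are given in electronic energy at B3LYP-D3(BJ)/def2-SVP in the gas phase, unless something else is named, and a barrier is counted from the separated molecules.

For the saddle point the calculation finds a barrier in electronic energy above the separated molecules at B3LYP-D3(BJ)/def2-SVP in the gas phase that comes to 4.1 kcal/mol. For the step from left to right there is a reaction energy in electronic energy between the separate, relaxed molecules of the two sides at B3LYP-D3(BJ)/def2-SVP in the gas phase that comes to -58.3 kcal/mol.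

One level gives one number, and a sceptic wants the others beside it. Which level comes next? The one that shares the basis set, B3LYP/def2-SVP. The calculation arrives at a barrier in electronic energy above the separated molecules at B3LYP/def2-SVP//B3LYP-D3(BJ)/def2-SVP in the gas phase that comes to 9.1 kcal/mol. Its counterpart for the two sides is a reaction energy in electronic energy between the separate, relaxed molecules of the two sides at B3LYP/def2-SVP//B3LYP-D3(BJ)/def2-SVP in the gas phase that comes to -54.5 kcal/mol. How large is the shift against the geometry's own level? Set against B3LYP-D3(BJ)/def2-SVP, B3LYP/def2-SVP//B3LYP-D3(BJ)/def2-SVP raises the barrier, counted from the separated molecules, by 5.0 kcal/mol, both in electronic energy in the gas phase.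

What comes out at B3LYP-D3(BJ)/6-31G(d), where the basis set is the one thing that differs from the geometry's own level? The answer is a barrier in electronic energy above the separated molecules at B3LYP-D3(BJ)/6-31G(d)//B3LYP-D3(BJ)/def2-SVP in the gas phase that comes to 3.1 kcal/mol. For the two sides it is a reaction energy in electronic energy between the separate, relaxed molecules of the two sides at B3LYP-D3(BJ)/6-31G(d)//B3LYP-D3(BJ)/def2-SVP in the gas phase that comes to -56.3 kcal/mol.

What does the last level say of the two quantities? The calculation reaches a barrier in electronic energy above the separated molecules at PBE0-D3(BJ)/def2-TZVP//B3LYP-D3(BJ)/def2-SVP in the gas phase that comes to 5.4 kcal/mol. Across the step there is a reaction energy in electronic energy between the separate, relaxed molecules of the two sides at PBE0-D3(BJ)/def2-TZVP//B3LYP-D3(BJ)/def2-SVP in the gas phase that comes to -60.1 kcal/mol. And the shift against the geometry's own level? Set against B3LYP-D3(BJ)/def2-SVP, PBE0-D3(BJ)/def2-TZVP//B3LYP-D3(BJ)/def2-SVP raises the barrier, counted from the separated molecules, by 1.3 kcal/mol, both in electronic energy in the gas phase. Outside that comparison, ωB97M-V/def2-TZVP, which benchmarks usually find more accurate, gives this step a barrier of 11.4 kcal/mol and a reaction energy of -50.7 kcal/mol on the same geometries.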